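`CN(C)C(=O)[CH:6]=[N+:7]=[N-:4].c1coc([C:9]#[CH:1])n1>>CN(C)C(=O)[C@@H:6]1[N:7]=[N:4][C:9](c2ncco2)=[CH:1]1`

`[CH2:6]=[N+:7]=[N-:4].c1coc([C:9]#[CH:1])n1>>c1coc([C:9]2=[CH:1][CH2:6][N:7]=[N:4]2)n1`

The pair shown is made of two reactions of a single class: from left to right as drawn, a 1,3-dipolar cycloaddition of a diazo compound to an alkyne each time.

Both the dimethylcarbamoyl member and the hydrogen member take the same alkyne on the left-hand side: a terminal triple bond between C9 and C1, with a hydrogen on C1 and an oxazole ring on C9, attached through the ring carbon between its nitrogen and its oxygen. Beside it stands a diazo compound, a chain of C6, N7 and N4 drawn with double bonds, with a formal positive charge on N7 and a formal negative charge on N4. The right-hand side of each reaction is one molecule with a five-membered ring made of C6, N7, N4, C9 and C1. Two bonds are new there: C6-C1 forms, and N4-C9 forms. C6-N7 drops to a single bond, and C1-C9 drops to a double bond. No pair of atoms bonded on the left-hand side comes apart, and the formal charges on N7 and N4 are gone on the right-hand side. The one group that changes is on C6. In the dimethylcarbamoyl member, C6 carries a hydrogen and a dimethylcarbamoyl group, a carbonyl carbon bonded to a nitrogen with two methyl groups; in the hydrogen member, a second hydrogen stands in that place. C6 is an atom whose bonds change, and the group sits directly on it on both sides: on the diazo carbon on the left, and on the ring carbon bonded to N7 and C1 on the right.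

Only the medium changes; the reaction energies stay electronic and at B3LYP-D3(BJ)/def2-SVP; which member has the lower, that is the more negative, reaction energy is said only for differences above 1.0 kcal/mol; the structures of reactants and products were optimised once, in the gas phase, and both media use them; for both members the reaction energy is taken between the separate, relaxed molecules of the two sides, right-hand side less left-hand side.

For the reaction energy in the gas phase the calculation returns -51.3 kcal/mol for the dimethylcarbamoyl member and -57.3 kcal/mol for the hydrogen member; the hydrogen member's reaction energy is the lower of the two, by 6.0 kcal/mol.

In a conductor-like polarizable continuum model of acetonitrile the reaction energy of the dimethylcarbamoyl member is -50.4 kcal/mol and that of the hydrogen member -58.6 kcal/mol; the hydrogen member's reaction energy is the lower of the two, by 8.2 kcal/mol.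

Run the hydrogen member's reaction forwards and the dimethylcarbamoyl member's backwards, on paper: the energy of that exchange is the hydrogen member's reaction energy less the dimethylcarbamoyl member's.

The step from the gas phase to the conductor-like model of acetonitrile changes the reaction energy of the dimethylcarbamoyl member by +0.9 kcal/mol and that of the hydrogen member by -1.3 kcal/mol; the difference between the two changes by 2.2 kcal/mol, from -6.0 kcal/mol to -8.2 kcal/mol.

For 329 pairs from 315 reactions of the class, the median sizes are 1.0 kcal/mol for the shift of a reaction energy and 0.6 kcal/mol for the change of a difference; in eight pairs out of ten the change stays at 1.6 kcal/mol or less; for the 261 pairs that can be ranked in the gas phase, the ranking in the conductor-like model of acetonitrile is the same in 227, reversed in none and too close to call in 34; this pair was itself counted.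

On a further pair from this class, estimate the difference in the conductor-like model of acetonitrile by the one in the gas phase; eight times out of ten the two lie within 1.6 kcal/mol; in 227 of the 261 ranked pairs the lower member stays the same; single reaction energies are shifted more, but less than twice as much: 1.0 kcal/mol against 0.6 kcal/mol in the median; the accuracy of the continuum model is not what these counts test.

This pair's own difference changes by 2.2 kcal/mol between the two settings, outside the rule's 1.6 kcal/mol; the ranking is the same both times: the hydrogen member lies lower in the gas phase and in the conductor-like model of acetonitrile.

How often such an estimate holds was counted on some computed cases of the class; for further cases it may hold less often.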